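Take the reaction as drawn and start with what the reacting atoms carry: `CO[C:7]([S:8][CH2:4][CH:3]=[CH2:1])=[CH2:2]>>CO[C:7](=[S:8])[CH2:2][CH2:1][CH:3]=[CH2:4]`. In the reactant, C7 carries a methoxy group, the sulfur atom S8 and a double bond to the methylene end C2. On the other side of S8 you find an allyl chain: the methylene carbon C4, then C3 with its one hydrogen, then the terminal methylene C1, double-bonded to C3. What else sits on the reacting atoms? The methoxy group on C7 is the one substituent; every other open position on these carbons holds hydrogen. S8 has its two single bonds, to C7 and to C4, and links the two carbon-carbon double bonds of the reactant.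

As drawn, from left to right, this step is a Claisen-type [3,3]-sigmatropic rearrangement of an allyl vinyl or allyl aryl ether, sulfide or amine.

Which bonds change, then? Go through them with me. One bond forms: C2-C1, between the two terminal methylene carbons. One bond breaks: S8-C4, the link from the sulfur to the allyl chain. The remaining four change order. C7-S8 rises to a double bond, and C4-C3 rises to a double bond. C2-C7 drops to a single bond, and C3-C1 drops to a single bond. At the saddle point the reacting atoms C1, C2, C3, C4, C7 and S8 form a ring of six atoms, a chair.

And what do you hold at the end? An open chain: S8 now bears C7 alone, and C7, still with its methoxy group, carries a chain of four carbons, C2, C1, C3 and C4, that ends in a terminal double bond.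

Barriers from the reactant at its lowest located minimum, in electronic energy, in the gas phase, on geometries optimised at B3LYP-D3(BJ)/def2-SVP.

Between B3LYP-D3(BJ)/def2-SVP and B3LYP-D3(BJ)/def2-TZVP this step's barrier moves by +1.3 kcal/mol: from 16.7 kcal/mol to 18.0 kcal/mol.

Among the 2,091 steps of its class computed alike the median move is -1.3 kcal/mol; between -2.2 kcal/mol and -0.1 kcal/mol lie eight of ten: this step lies over the upper end of that span.

In eight of ten or more of these steps the class's median, added to the barrier at B3LYP-D3(BJ)/def2-SVP, gave the barrier at B3LYP-D3(BJ)/def2-TZVP to within 1.2 kcal/mol: on a next step of the class computed alike allow for that much.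

This step's own sum, 15.4 kcal/mol, misses its barrier at B3LYP-D3(BJ)/def2-TZVP by 2.6 kcal/mol: more than the allowance.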